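Start with what sits around the reacting atoms in `CC/[N:3]=[C:5](\C)[O:8][C:4](=O)c1ccc(C(F)(F)F)cc1>>CC[N:3]([C:5](C)=[O:8])[C:4](=O)c1ccc(C(F)(F)F)cc1`. N3 carries an ethyl group and is doubly bonded to C5. C5 also bears a methyl group and O8. O8 links on to C4, a carbonyl carbon attached to a benzene ring that bears a trifluoromethyl group. As drawn, from left to right, this step is a Mumm rearrangement. N3-C4 forms and O8-C4 breaks, so the carbonyl group with its ring moves from O8 to N3. C5-O8 rises to a double bond and C5-N3 drops to a single bond.

The forecaster judged that bending the angles at C5 and C4 would be the main cost of the climb. It expected partial loss of conjugation in the aryl carbonyl to add to that cost. It reasoned that the trifluoromethyl group should ease the attack on C4 somewhat. It also thought that the alkyl group on nitrogen would help the nitrogen attack. For the energy of the whole step, the forecaster weighed the bonds on each side. It reasoned that trading a carbon-nitrogen double bond and a carbon-oxygen single bond for the reverse pair should pay off. It expected the nitrogen lone pair, shared between two carbonyl groups, to make the product more stable, and it concluded that the step should run downhill.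

How high is the climb? Here the level is ωB97M-V/def2-TZVP//B3LYP-D3(BJ)/def2-SVP in the gas phase, energies are told in electronic energy and a barrier is measured from the reactant at its lowest located minimum, save where something else is named. The calculation gives this step a 21.3 kcal/mol barrier in electronic energy above the reactant at its lowest located minimum at ωB97M-V/def2-TZVP//B3LYP-D3(BJ)/def2-SVP in the gas phase. The blind forecast of 28.0 kcal/mol for the barrier in electronic energy above the reactant at its lowest located minimum at ωB97M-V/def2-TZVP//B3LYP-D3(BJ)/def2-SVP in the gas phase came out 6.7 kcal/mol too high.

Other kinds of energy describe the same saddle point. Next in line stands a 20.1 kcal/mol barrier in electronic energy with zero-point energy above the reactant at its lowest located minimum at ωB97M-V/def2-TZVP//B3LYP-D3(BJ)/def2-SVP in the gas phase. One kind further on comes a 19.9 kcal/mol barrier in enthalpy above the reactant at its lowest located minimum at ωB97M-V/def2-TZVP//B3LYP-D3(BJ)/def2-SVP in the gas phase. For a chemist thinking about a real reaction, the usual figure is a 20.1 kcal/mol barrier in free energy (harmonic, 1 atm) above the reactant at its lowest located minimum at ωB97M-V/def2-TZVP//B3LYP-D3(BJ)/def2-SVP in the gas phase. The treatment of low modes after Grimme gives each vibration an entropy between that of a harmonic oscillator and that of a free rotor, closer to the rotor the softer the vibration, while zero-point energy and enthalpy stay harmonic. That treatment yields a 20.1 kcal/mol barrier in free energy (low modes after Grimme, 1 atm) above the reactant at its lowest located minimum at ωB97M-V/def2-TZVP//B3LYP-D3(BJ)/def2-SVP in the gas phase. A change of standard state brings a 20.1 kcal/mol barrier in free energy (harmonic, 1 M) above the reactant at its lowest located minimum at ωB97M-V/def2-TZVP//B3LYP-D3(BJ)/def2-SVP in the gas phase. With both changes in place, the step shows a 20.1 kcal/mol barrier in free energy (low modes after Grimme, 1 M) above the reactant at its lowest located minimum at ωB97M-V/def2-TZVP//B3LYP-D3(BJ)/def2-SVP in the gas phase.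

Now for where the step leads. The path ends with a reaction energy that comes to -15.8 kcal/mol in electronic energy between the minima at the two ends of the path at ωB97M-V/def2-TZVP//B3LYP-D3(BJ)/def2-SVP in the gas phase. The calculation also arrives at a reaction energy that comes to -17.3 kcal/mol in electronic energy between the minima at the two ends of the path at B3LYP-D3(BJ)/def2-SVP in the gas phase. A further count finds a reaction energy that comes to -12.9 kcal/mol in electronic energy between the reactant and the product, each at its lowest located minimum at ωB97M-V/def2-TZVP//B3LYP-D3(BJ)/def2-SVP in the gas phase. The blind forecast of -17.0 kcal/mol for the reaction energy in electronic energy between the reactant and the product, each at its lowest located minimum at ωB97M-V/def2-TZVP//B3LYP-D3(BJ)/def2-SVP in the gas phase came out 4.1 kcal/mol too low.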